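Two silyl enol ethers form the pair, the methyl member `C/[N:4]=[CH:6]/[C:2](C)=[CH:7]\[O:1][SiH:5](C)C` and the bromo member `C/[N:4]=[CH:6]/[C:2](Br)=[CH:7]\[O:1][SiH:5](C)C`. In each, O1 carries Si5, and Si5 bears one hydrogen and two methyl groups. O1 sits on C7, C7 is double-bonded to C2, C2 is joined to C6, and C6 is double-bonded to N4, which carries a methyl group. The reaction as drawn for the methyl member is `C/[N:4]=[CH:6]/[C:2](C)=[CH:7]\[O:1][SiH:5](C)C>>C[N:4](/[CH:6]=[C:2](/C)[CH:7]=[O:1])[SiH:5](C)C`. As drawn, N4-Si5 forms and O1-Si5 breaks. C6-C2 rises to a double bond, C7-O1 rises to a double bond, N4-C6 drops to a single bond and C2-C7 drops to a single bond. The one change stands on C2, an atom that gains and loses no bond to silicon. C2 lies two bonds from N4 on one side and two bonds from O1 on the other.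

The forecaster pictured the carbon chain as a delocalized anionic fragment during the shift. It reasoned that the central position of such a chain would receive negative charge. A group on C2 that withdraws electrons should then lower the energy of the bridged transition state relative to the reactant. Bromine was expected to stabilize that charge, and methyl was expected to destabilize it slightly. The enol oxygen of the bromo member should also let silicon depart with greater ease. The forecaster concluded that the bromo member would have the lower barrier. It judged how wide the gap between the two barriers would be.

The level here is ωB97M-V/def2-TZVP//B3LYP-D3(BJ)/def2-SVP in the gas phase and the kind of energy electronic energy, save where another is named; a barrier is measured from the reactant at its lowest located minimum. The blind forecast that the bromo member would have the lower barrier holds: the barrier in electronic energy above the reactant at its lowest located minimum at ωB97M-V/def2-TZVP//B3LYP-D3(BJ)/def2-SVP in the gas phase for the bromo member, 5.0 kcal/mol, is lower than that for the methyl member, 7.5 kcal/mol. On the size of the gap, the blind forecast of 1.5 kcal/mol for the gap by which the bromo member would lie below the other, both barriers taken in electronic energy above the reactant at its lowest located minimum at ωB97M-V/def2-TZVP//B3LYP-D3(BJ)/def2-SVP in the gas phase, came out 1.0 kcal/mol too small, which counts as a hit. Stated from one member to the other, the barrier in electronic energy above the reactant at its lowest located minimum at ωB97M-V/def2-TZVP//B3LYP-D3(BJ)/def2-SVP in the gas phase of the bromo member lies 2.5 kcal/mol below that of the methyl member.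

How far has each of the two bonds at silicon come at each saddle point? Bond orders are Wiberg bond orders in the IAO basis, at B3LYP-D3(BJ)/def2-SVP. N4-Si5 is further along than O1-Si5 at the transition state of the methyl member, and at the transition state of the bromo member, N4-Si5 is further along than O1-Si5. For the place of the saddle point along the path, the transition state is central in both members. Set side by side, the two members are about the same in the N4-Si5 distance, the O1-Si5 distance, the mean share of their change in bond order that the two forming and breaking bonds have made and the synchronicity, all at the transition state.

The step ends at `C/[C:2]([CH:7]=[O:1])=[CH:6]/[N:4](C)[SiH:5](C)C` for the methyl member and at `C[N:4](/[CH:6]=[C:2](/Br)[CH:7]=[O:1])[SiH:5](C)C` for the bromo member, each with silicon on N4 and a carbonyl group at C7. Across these two end points, the reaction energy in electronic energy between the reactant and the product, each at its lowest located minimum at ωB97M-V/def2-TZVP//B3LYP-D3(BJ)/def2-SVP in the gas phase for the methyl member, 4.4 kcal/mol, is higher than that for the bromo member, 0.6 kcal/mol. Finally, the barrier in electronic energy above the reactant at its lowest located minimum at B3LYP-D3(BJ)/def2-SVP in the gas phase for the methyl member, 4.8 kcal/mol, and that for the bromo member, 4.5 kcal/mol, are about the same.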